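The forecaster thought at once of an ene-type hydrogen shift joined to a ring closure. Look at the reactant with me, `[H]/N=C([N:8]=[CH2:9])/[C:7](C)=[CH:6]\[CH3:1]`, and at the product, `[H]/N=C1\[N:8]([CH3:9])[C:7]1(C)[CH:6]=[CH2:1]`. H1 sits on the methyl carbon C1. It has to leave C1 and arrive on the methylene carbon C9. C7 has to bond to N8. C7 and N8 already hang on the same carbon atom, so the new bond closes a ring of three atoms in the product.

What did the forecaster make of that small ring? The forecaster reasoned that closing it would cost a great deal of energy. It reasoned also that the product would give up the conjugated array of the reactant for an isolated vinyl group. The step should therefore be strongly endothermic, in the forecaster's view. From that the forecaster inferred that the transition state would be late, with the forming bonds already developed. For C7-N8 the forecaster pictured a gap that would have closed much of the way from its starting separation toward the final bond. The hydrogen moving to C9 was expected to stand close to its final bond length. The barrier should be much above that of an ordinary ene closure, the forecaster argued, given the ring and the lost conjugation.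

Now to the optimised saddle point, where the reacting atoms form a ring of six atoms. How close has H1 come to C9? The structure has a C9-H1 distance of 1.25 Å at the transition state. The forecast of 1.30 Å for C9-H1 is 0.05 Å longer than the calculated value and counts as a hit. For reference, the bond ends as a C9-H1 distance of 1.11 Å at the product end of the path.

And the ring-closing contact? Here you find a C7-N8 distance of 2.09 Å at the transition state. On this second distance, the forecast of 1.90 Å for C7-N8 is 0.19 Å shorter than the calculated value.

How far along are the bonds themselves? A word on conventions: the charges are IAO charges and the bond orders are of Wiberg's kind, in the IAO basis, at B3LYP-D3(BJ)/def2-SVP. In these terms C9-H1 has made 66% of its change in bond order at the transition state, and C1-H1 has made 69% of its change in bond order. For the ring closure, C7-N8 has made 41% of its change in bond order. On average the three forming and breaking bonds stand at 59% of their change in bond order. As to where the saddle point lies on the path, the blind forecast that the transition state would be late does not hold: the saddle point is central.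

Which motion carries the molecule over the top? The saddle point has a single imaginary frequency of 795i cm-1, and within that mode C1-H1 makes up 65% of the stretching of the three forming and breaking bonds in the imaginary mode.

That leaves the height of the climb. Note that energies are given in electronic energy at M06-2X/def2-TZVP//B3LYP-D3(BJ)/def2-SVP in the gas phase, unless something else is named, and a barrier is counted from the minimum at the reactant end of the path. The calculation gives a barrier of 48.4 kcal/mol in electronic energy above the minimum at the reactant end of the path at M06-2X/def2-TZVP//B3LYP-D3(BJ)/def2-SVP in the gas phase. Set against this number, the blind forecast of 55.0 kcal/mol for the barrier in electronic energy above the minimum at the reactant end of the path at M06-2X/def2-TZVP//B3LYP-D3(BJ)/def2-SVP in the gas phase lies 6.6 kcal/mol over the calculated value.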